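`C[SiH:1](C)[O:7]/[CH:9]=[CH:8]\[CH:6]=[N:4]\c1ccccc1>>C[SiH:1](C)[N:4](c1ccccc1)/[CH:6]=[CH:8]\[CH:9]=[O:7]`

`C[SiH:1](C)[O:7]/[CH:9]=[CH:8]\[CH:6]=[N:4]\c1cc(F)cc(F)c1>>C[SiH:1](C)[N:4](c1cc(F)cc(F)c1)/[CH:6]=[CH:8]\[CH:9]=[O:7]`

The pair shown is made of two reactions of a single class: each time, from left to right as drawn, a 1,5-shift of a silyl group from oxygen to nitrogen.

Both reactions are built on one frame: a silicon atom, Si1, carrying two methyl groups and one hydrogen, and a chain of five atoms, O7, C9, C8, C6 and N4, with an aryl ring on N4. On the left-hand side of the phenyl member and of the 3,5-difluorophenyl member, Si1 is bonded to O7, and the chain runs from a silyl enol ether at one end to an imine at the other: O7 singly bonded to C9, C9 doubly to C8, C8 singly to C6, C6 doubly to N4. On the right-hand side, Si1 is bonded to N4, and the chain ends in an aldehyde at C9. N4-Si1 forms and O7-Si1 breaks. C6-C8 rises to a double bond, and C9-O7 rises to a double bond. N4-C6 drops to a single bond, and C8-C9 drops to a single bond.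

The one group that differs between the members is the aryl ring on N4: a plain ring in the phenyl member, a ring with two fluorine atoms in the 3,5-difluorophenyl member. On each side of each reaction, one ring carbon is bonded directly to N4, an atom whose bonds change. The two fluorine atoms stand further off, on the ring carbons meta to that carbon.

A reaction energy is, for both members, the difference between the reactant and the product, each at its lowest located minimum, left-hand side subtracted from right-hand side; structures are not part of the comparison: reactants and products are those of B3LYP-D3(BJ)/def2-SVP, and so are the harmonic frequencies; only the kind of energy changes; level and medium stay B3LYP-D3(BJ)/def2-SVP and the gas phase; reaction energies are ranked with their signs, the more negative being the lower, and not ranked at 1.0 kcal/mol or less apart; in the free energies the temperature is 298.15 K and each molecule is an ideal gas at 1 atm. The phenyl member has a reaction energy of 1.7 kcal/mol in electronic energy, the 3,5-difluorophenyl member one of 3.0 kcal/mol: the phenyl member is lower in reaction energy by 1.3 kcal/mol. For the reaction energy in free energy the calculation returns 3.0 kcal/mol for the phenyl member and 3.8 kcal/mol for the 3,5-difluorophenyl member: too close to call, the difference being 0.8 kcal/mol. The difference, the 3,5-difluorophenyl member's reaction energy less the phenyl member's, is itself a reaction energy: that of a formal exchange, the 3,5-difluorophenyl member's reaction run forwards and the phenyl member's run backwards. Between electronic energy and free energy the shifts in reaction energy are +1.3 kcal/mol for the phenyl member, +0.8 kcal/mol for the 3,5-difluorophenyl member; that takes the difference from +1.3 kcal/mol to +0.8 kcal/mol: a change of 0.5 kcal/mol. For 32 counted pairs from 35 reactions of the class, a pair's difference changes by a median of 0.2 kcal/mol, against 1.3 kcal/mol for a reaction energy alone, both as sizes; in eight pairs out of ten the change is 0.6 kcal/mol or less; a lower member is named in electronic energy in 20 pairs; in free energy that member stays lower in 17, gives way in none, and the call is too close in 3; this pair is one of the pairs counted for the class. Given a further pair from this class, estimate the difference in free energy by the one in electronic energy; eight times out of ten the two lie within 0.6 kcal/mol; in 17 of the 20 ranked pairs the lower member stays the same; single reaction energies are shifted at least twice as much, 1.3 kcal/mol against 0.2 kcal/mol in the median; whether the harmonic treatment is right in itself, these counts do not say. Carried over unchanged, this pair's difference would be off by 0.5 kcal/mol, within the 0.6 kcal/mol allowed; and a ranking is possible in electronic energy (the phenyl member lower) but not in free energy.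

How often such an estimate holds was counted on some computed cases of the class; for further cases it may hold less often.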